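`F[C:2]([CH:1]=[CH2:9])=[CH2:6].N#C/[CH:5]=[CH:8]/Cl`

Bonds to make and break, by label: C9-C8 forms, joining the unsubstituted end of the diene to the carbon that bears chlorine, and C6-C5 forms, joining the diene end next to the fluorine to the carbon that bears the cyano group. That makes two new bonds, and none breaks outright. In the same step C9-C1 drops to a single bond, C2-C6 drops to a single bond and C8-C5 drops to a single bond, while C1-C2 rises to a double bond. Whole thing with labels, for my own checking: `F[C:2]([CH:1]=[CH2:9])=[CH2:6].N#C/[CH:5]=[CH:8]/Cl>>N#C[C@@H:5]1[CH2:6][C:2](F)=[CH:1][CH2:9][C@H:8]1Cl`.

The diene is `[CH2:9]=[CH:1][C:2](=[CH2:6])F`. Its four carbons run C6, C2, C1, C9, with methylene ends at C6 and C9. The fluorine sits on the inner carbon C2, directly next to the reacting end C6, and C2 carries no hydrogen. The other inner carbon, C1, carries one hydrogen and stands next to the reacting end C9.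

The alkene is `N#C/[CH:5]=[CH:8]/Cl`. Its two carbons, C5 and C8, carry one hydrogen each. The cyano group sits on C5 and the chlorine on C8, on opposite sides of the double bond as drawn.

At the transition state the reacting atoms form a ring of six atoms, and this path is the exo one.

The product is `N#C[C@@H:5]1[CH2:6][C:2](F)=[CH:1][CH2:9][C@H:8]1Cl`. Going round its six-membered carbon ring: C5, C6, C2, C1, C9, C8. The one ring double bond lies between C2 and C1, and the fluorine stays on C2, so it ends up on an alkene carbon of the ring. C6 and C9 are now ring methylenes. The cyano group stays on C5 and the chlorine on C8, so these two groups sit on neighbouring ring carbons, each a stereocentre with its configuration as drawn. Only C6 lies between C5 and C2, whereas C9 and C1 both lie between C8 and C2.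

50 reactions that we have computed ourselves make up a card of this reaction's class: each, as drawn, a Diels-Alder reaction, each with a path that joins its two ends; all of them are computed here along the path that puts the dienophile's carbonyl, cyano or nitro group exo (away from the diene's inner carbons) and places the carbon that bears it 1,3 to the diene's substituted carbon on the new ring, and pair a 2-substituted open-chain diene with an (E)-1,2-disubstituted alkene. The level is ωB97M-V/def2-TZVP//B3LYP-D3(BJ)/def2-SVP in the gas phase, the energies are electronic, and a barrier counts from the separated molecules. The card's median barrier is 19.4 kcal/mol, and eight of ten of its barriers lie between 16.4 kcal/mol and 24.2 kcal/mol. Tried on its own members, each left out in turn, the median of the others misses the calculated barrier by 2.6 kcal/mol on the mean; 54% of these estimates lie within two kcal/mol. Made without this reaction, the estimate is 19.3 kcal/mol. Its calculated barrier is 22.0 kcal/mol. That lies inside the span of the card's middle eight tenths. The estimate came out 2.7 kcal/mol too low, a miss about as large as the card's mean error of 2.6 kcal/mol. At the saddle point, C9-C8: between 2.07 Å and 2.18 Å in eight of ten of the card's reactions, 2.13 Å by the card's estimate, 2.13 Å in the calculation; C6-C5: between 2.26 Å and 2.47 Å in eight of ten of the card's reactions, 2.38 Å by the card's estimate, 2.39 Å in the calculation. Judged by how far the bond changes have come, the transition state is early.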